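Follow the step `C/[N:2]=[N+:8](\C)[N-:9]C.N#C[C:4]#[C:6]C#N>>C[N:2]1[N:8](C)[N:9](C)[C:6](C#N)=[C:4]1C#N` from the reactant end of its path to the product end, and say where its transition state lies and how high its barrier stands.

Two bonds have to be made, N2-C4 and N9-C6, and neither of them is present on the left of the drawing. Nothing is drawn as breaking outright: every pair of atoms joined on the left stays joined on the right. N2-N8 is drawn double on the left and drops to a single bond in the ring. C4-C6 is drawn triple on the left and double on the right. The first reactant, `C/[N:2]=[N+:8](\C)[N-:9]C`, is an open chain of three nitrogen atoms, N2, N8 and N9, each carrying a methyl group. N8 bears the formal positive charge and N9 the formal negative charge. The second reactant, `N#C[C:4]#[C:6]C#N`, has its two central carbons, C4 and C6, joined by the triple bond, and each of them carries a cyano group. The two outer atoms of the nitrogen chain are the ones that find a carbon: N2 is joined to C4 and N9 to C6. The drawn product, `C[N:2]1[C:4](C#N)=[C:6](C#N)[N:9](C)[N:8]1C`, therefore holds a five-membered ring of N2, N8, N9, C6 and C4, with a methyl group still on each nitrogen, a cyano group still on each carbon, and no formal charge left on any atom.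

As drawn, from left to right, this step is a 1,3-dipolar cycloaddition of an azimine to an alkyne. Along the path the bonds change in one stage.

The structures leave the energy along this path open, and the calculation follows it. Here the level is B3LYP-D3(BJ)/def2-SVP in the gas phase, energies are told in electronic energy and a barrier is measured from the complex of the two partners, save where something else is named. By bond order is meant the Wiberg bond order in the IAO basis. The bonds to watch on the climb are N2-C4 and N9-C6: at 26% of the stretch of the path in which the bonds change, the electronic energy at B3LYP-D3(BJ)/def2-SVP in the gas phase is 10.3 kcal/mol above the complex of the two partners, with N2-C4 at 2.31 Å (bond order 0.18), N9-C6 at 2.43 Å (0.15).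

Where does the transition state lie? The transition state comes at 46% of the stretch of the path in which the bonds change.

How high is the barrier there? The calculation gives a 12.7 kcal/mol barrier at B3LYP-D3(BJ)/def2-SVP in the gas phase, in electronic energy, above the complex of the two partners. Beside it stands a 12.8 kcal/mol barrier at ωB97M-V/def2-TZVP//B3LYP-D3(BJ)/def2-SVP in the gas phase, in electronic energy, above the complex of the two partners.

How far have the forming bonds moved at the transition state? At the transition state the two forming bonds stand, on average, at 30% of their change in bond order; under 40% counts as early and over 60% as late, so it is early; the per cent of the stretch measures something else, the place on the way.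

Beyond the saddle point, the atoms to look at are N2 and C4 on one side of the ring and N9 and C6 on the other: at 74% of the stretch of the path in which the bonds change, the electronic energy at B3LYP-D3(BJ)/def2-SVP in the gas phase is 0.2 kcal/mol below the complex of the two partners, with N2-C4 at 1.73 Å (bond order 0.78), N9-C6 at 1.85 Å (0.67).

The point at 74% of that stretch is not the path's end: its energy stands 46.4 kcal/mol above the minimum at the product end of the path. The step has a reaction energy of -46.6 kcal/mol at B3LYP-D3(BJ)/def2-SVP in the gas phase, in electronic energy, between the minima at the two ends of the path.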